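`[CH:8]#[N+:7][CH2-:3].FC[C:1]#[CH:9]`

Bonds to make: C8-C9 and C3-C1, in `[CH:8]#[N+:7][CH2-:3].FC[C:1]#[CH:9]>>FC[C:1]1=[CH:9][CH:8]=[N:7][CH2:3]1`; none is drawn as breaking. As drawn, from left to right, this step is a 1,3-dipolar cycloaddition of a nitrile ylide to an alkyne. The ylide is a three-atom chain: C8 carries one hydrogen and a triple bond to N7, N7 carries the formal plus charge, and C3 is a methylene end with the formal minus charge. The alkyne has its triple bond between C9 and C1; C9 is the terminal carbon with one hydrogen, and C1 carries the fluoromethyl group. Note the pairing: ylide end C8 goes to C9, ylide end C3 goes to C1, the substituted carbon. New in the product: a neutral five-membered ring, with C9-C1 drawn as a double bond, a carbon-nitrogen double bond between C8 and N7, and C3 a ring methylene between N7 and C1. The geometries come from B3LYP-D3(BJ)/def2-SVP; the barriers, electronic energies in the gas phase, count from the separated molecules. From M06-2X/def2-TZVP to ωB97M-V/def2-TZVP this step's barrier goes from 6.7 kcal/mol to 6.5 kcal/mol: by -0.2 kcal/mol. Over 143 steps of the class, computed alike, that change has a median of -0.4 kcal/mol; its middle eight tenths run from -0.7 kcal/mol to 0.0 kcal/mol: this step lies inside that span. A small median move, -0.4 kcal/mol: the allowance is what to mind; take the barrier at M06-2X/def2-TZVP of a next step computed alike and add the median of its class; the barrier at ωB97M-V/def2-TZVP should lie within 0.4 kcal/mol of that: of the steps counted, eight of ten or more bear that out. With nothing added this step's barriers at M06-2X/def2-TZVP and at ωB97M-V/def2-TZVP lie 0.2 kcal/mol apart; once the median is added the distance is 0.2 kcal/mol (the sum: 6.3 kcal/mol): within the allowance. This step belongs to the 143 steps counted.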